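In `COC(=O)[C:4]1=[C:3](c2ccc(C#N)cc2)[N:9](C)[C:2](=[O:5])[C:10]1=[O:6]`, N9 carries a methyl group, C3 a phenyl ring with a cyano group in the para position, and C4 a methyl ester group. C2 bears O5 and C10 bears O6, each as a carbonyl oxygen, and these two carbonyl carbons are bonded to each other. The ring that holds the two carbonyl carbons has five members. On the product side stand two molecules, `COC(=O)[C:4](/[C:3](c1ccc(C#N)cc1)=[N:9]/C)=[C:10]=[O:6]` and `[C-:2]#[O+:5]`. As drawn, from left to right, this step is a loss of carbon monoxide from a pyrrole-2,3-dione to an imidoylketene.

Two bonds break, N9-C2 and C2-C10, and C2 is the atom common to both. C2 leaves the ring with O5 as the carbon monoxide molecule, where C2-O5 rises to a triple bond, drawn with a formal negative charge on C2 and a formal positive charge on O5. No pair of atoms that was unconnected in the reactant is bonded on the product side. The remaining atoms of the ring form an open chain, with N9 at one end and C10 at the other. N9 has two neighbours in this chain molecule, its methyl carbon and C3, and N9-C3 rises to a double bond, an imine bond. C4-C3 drops to a single bond. C10-C4 rises to a double bond. C10 stands between C4 and O6 with a double bond drawn to each, and these three atoms make up the ketene unit.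

Electronic energies in the gas phase are used throughout; the two levels differ in how the energy is computed, not in the structures: the geometries are those of B3LYP-D3(BJ)/def2-SVP; a reaction energy is the difference between the separate, relaxed molecules of the two sides. For this step the calculation gives a reaction energy of 34.8 kcal/mol at B3LYP/def2-SVP and of 38.8 kcal/mol at B3LYP-D3(BJ)/def2-SVP: the reaction energy shifts by +4.0 kcal/mol. Among the 226 steps counted for this class, the median shift is +3.9 kcal/mol, with eight of ten between +3.4 kcal/mol and +4.2 kcal/mol; this step is among those counted and lies inside that span. For a further step of this class, add 3.9 kcal/mol to the value at B3LYP/def2-SVP, and the result estimates that step's reaction energy at B3LYP-D3(BJ)/def2-SVP, allowing 0.5 kcal/mol, as far as that span reaches from the median; such a margin covers the move from one level to the other and says nothing of the error left at the second. On this step: 34.8 kcal/mol plus 3.9 kcal/mol gives 38.7 kcal/mol, against 38.8 kcal/mol at B3LYP-D3(BJ)/def2-SVP, a gap of 0.1 kcal/mol, inside the margin. On the same geometries the more reliable ωB97M-V/def2-TZVP gives this step a reaction energy of +27.8 kcal/mol.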